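Start from what is drawn: `O=[C:5]=[CH2:4].C1C[CH:8]=[CH:6]O1>>O=[C:5]1[CH2:4][C@H:6]2OCC[C@@H:8]12`. On the left, C4 is a bare methylene end, two hydrogens and nothing else, double-bonded to C5. C5 is the middle carbon of the ketene: it has no hydrogen, and its other double bond goes to the oxygen. The second partner is a five-membered ring of one oxygen and four carbons, and its one double bond is C8-C6. C6 carries the ring oxygen directly, plus one hydrogen. C8 carries one hydrogen and is joined to a ring methylene, and a second methylene links that one back to the oxygen.

Which atoms meet? The right-hand structure says it: C4 is bonded to C6, and C5 is bonded to C8. So the methylene end of the ketene goes to the oxygen-bearing ring carbon, and the carbonyl carbon goes to the other alkene carbon. C4-C6 forms. C5-C8 forms. C4-C5 drops to a single bond, and C8-C6 drops to a single bond. Note for later: C5 has two double bonds in the left-hand drawing and ends with one, to oxygen, plus single bonds to C4 and C8. C6 ends with four single bonds: to the ring oxygen, C4, C8 and its hydrogen.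

Count round the new ring in the product: C4, C5, C8, C6, back to C4. That is four carbons, so a cyclobutanone, fused to the original five-membered ring along C8-C6. The five-membered ring stays intact, oxygen included. No hydrogen changes place, and C4 stays a methylene. C6 and C8 are drawn as stereocentres, each with its one hydrogen. Every atom of both partners ends up in the product.

How high is the barrier of this step?

No structure was relaxed in a solvent: each number there rests on single points at the gas-phase geometries and is set against the gas phase; energies are electronic, at B3LYP-D3(BJ)/def2-SVP, the barrier counted from the complex of the two partners; 0.5 kcal/mol or less counts as about the same. The calculation finds a barrier of 14.7 kcal/mol in the gas phase. In acetonitrile the conductor-like model lowers the barrier by 5.9 kcal/mol and SMD lowers it by 6.2 kcal/mol. In toluene the conductor-like model lowers the barrier by 3.0 kcal/mol and SMD lowers it by 3.0 kcal/mol. Acetonitrile leaves the barrier 2.9 kcal/mol below where toluene leaves it, both in the conductor-like model. By charge is meant the IAO charge. The labelled atoms as drawn are C4 and C5 of the ketene and C6 and C8 of the ring, where C4-C6 forms, C5-C8 forms, C4-C5 drops to a single bond and C8-C6 drops to a single bond. The labelled atoms bear 0.13 e less charge, whatever its sign, at the transition state than at the reactant end of the path. Of every 100 steps computed alike whose labelled atoms bear over 0.10 e less charge, signs aside, at the transition state, acetonitrile in the conductor-like model lowers the barrier in 31, leaves it about the same in 36 and raises it in 33: this step is one of the 31 with the lower barrier; in SMD acetonitrile lowers this step's barrier.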